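`C=CC[N+:1](=[CH2:4])[O-:8].C[C:6]#[CH:5]>>C=CC[N:1]1[CH2:4][C:6](C)=[CH:5][O:8]1`

`C=CC[N+:1](=[CH2:4])[O-:8].CS[C:6]#[CH:5]>>C=CC[N:1]1[CH2:4][C:6](SC)=[CH:5][O:8]1`

Each of the two reactions drawn here, read from left to right, is a 1,3-dipolar cycloaddition of a nitrone to an alkyne.

One thing differs between the two structures: the group on C6 of the alkyne. It's a methyl group in the methyl member and a methylthio group, attached through sulfur, in the methylthio member. The rest is drawn alike. Same nitrone in both: N1 carries the positive formal charge, an allyl group, a double bond to the methylene carbon C4 and a single bond to O8, which has the negative formal charge. The allyl double bond stays outside the reaction as drawn. The alkyne's triple bond runs between C6 and C5, the terminal carbon with one hydrogen. Two bonds form in each reaction: C4-C6 and O8-C5. No bond breaks outright. C4-N1 drops to a single bond, and C6-C5 drops to a double bond. Note for later: C6 gains a new bond, and the changed group sits directly on that atom. Each product is a neutral five-membered ring running N1, C4, C6, C5, O8, with the allyl group on N1. The ring's double bond lies between C5 and C6, and C6 bears the methyl group in the methyl member's product and the methylthio group in the methylthio member's.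

The barriers are told in electronic energy, in the gas phase; one set of geometries, from B3LYP-D3(BJ)/def2-SVP, serves both levels; which barrier is the lower is said only for gaps over 1.0 kcal/mol; both members' barriers are counted from the separated molecules.

The methyl member's barrier stands at 10.3 kcal/mol and the methylthio member's at 5.6 kcal/mol at B3LYP-D3(BJ)/def2-SVP: the methylthio member has the lower one, by 4.7 kcal/mol.

At ωB97M-V/def2-TZVP one finds a barrier of 15.1 kcal/mol for the methyl member and of 10.5 kcal/mol for the methylthio member; the gap is 4.6 kcal/mol, and the lower barrier is the methylthio member's.

From B3LYP-D3(BJ)/def2-SVP to ωB97M-V/def2-TZVP the methyl member's barrier moves by +4.8 kcal/mol and the methylthio member's by +4.9 kcal/mol: the gap (the methylthio member's barrier less the methyl member's) goes from -4.7 kcal/mol to -4.6 kcal/mol and so moves by 0.1 kcal/mol.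

Across 258 counted pairs of 264 reactions in this class, a barrier's move has a median size of 4.9 kcal/mol, a gap's move one of 0.5 kcal/mol, and eight of ten gaps move by no more than 1.0 kcal/mol; 180 of the pairs have a gap that is called at B3LYP-D3(BJ)/def2-SVP: at ωB97M-V/def2-TZVP the order is kept in 148 of these, turned round in 1 and too close to call in 31; the count holds this pair too.

As for a further pair of this class, carry the gap over from B3LYP-D3(BJ)/def2-SVP to ωB97M-V/def2-TZVP unchanged and allow 1.0 kcal/mol, which covers eight cases of ten; the barriers themselves move at least twice as far: 4.9 kcal/mol in the median against 0.5 kcal/mol; how true either level is lies outside these numbers.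

For this pair the gap's move is 0.1 kcal/mol: within the 1.0 kcal/mol of eight in ten; the pair's order holds: the methylthio member has the lower barrier at B3LYP-D3(BJ)/def2-SVP and at ωB97M-V/def2-TZVP.

How often such an estimate holds was counted on some computed cases of the class; for further cases it may hold less often.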